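Two bonds have to be made and two have to be broken, and the labels in this reaction name them: `CC(=O)OC[S:9]C.CC(C)[C:6](=[O:5])[O:3][OH:1]>>CC(=O)OC[S@@:9](C)=[O:1].CC(C)[C:6]([OH:5])=[O:3]`. S9-O1 forms and H1-O5 forms, while O1-H1 breaks and O1-O3 breaks.

The step drawn here, read from left to right, is an oxidation of a sulfide or thiophene at sulfur by a peracid.

What does the sulfur start with? The sulfide `C[S:9]COC(C)=O` has S9 bonded to two carbon atoms and to nothing else. One of these carbons belongs to a methyl group. The other belongs to a methylene group, and that methylene carbon also carries the single-bonded oxygen of an acetate ester. The ester oxygen therefore stands one carbon away from the reacting sulfur.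

What does the peracid bring? In `CC(C)[C:6](=[O:5])[O:3][OH:1]`, C6 carries an isopropyl group, a double bond to O5 and a single bond to O3. O3 is joined to O1, and O1 bears H1. The reacting atoms of this partner thus form a chain that runs from O5 through C6, O3 and O1 to H1.

Where does O1 end up? It leaves the peracid and settles on sulfur, giving the sulfoxide `CC(=O)OC[S@@:9](C)=[O:1]`. There S9 holds the methyl group, the methylene group with its ester, and O1, which is drawn with a double bond, and the structure is drawn with a defined configuration at sulfur.

What remains of the peracid? It becomes the carboxylic acid `CC(C)[C:6](=[O:3])[OH:5]`. H1 has moved from O1 to O5, so O5 is now the hydroxyl oxygen on C6. O3, which held single bonds to C6 and O1, is now the carbonyl oxygen. C6-O5 drops to a single bond and O3-C6 rises to a double bond, so the two oxygens on C6 have exchanged their roles.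

Which parts stay as they were? The methyl group, the methylene group and the ester keep their bonds on the sulfide side, and the isopropyl group stays on C6. The changes all fall on six atoms: S9, O1, H1, O3, O5 and C6. The four bonds that form or break and the two that change their order belong to the same step.

How far a bond has come means the share that it has made of its change in Wiberg bond order between the path's two ends; energies are electronic, at B3LYP-D3(BJ)/def2-SVP, in the gas phase, counted from the complex of the two partners.

14.9 kcal/mol up to the saddle point, -37.4 kcal/mol from end to end of the path.

The saddle point has S9-O1 at 2.14 Å (bond order 0.45), H1-O5 at 1.65 Å (bond order 0.14), O1-H1 at 1.01 Å (bond order 0.71) and O1-O3 at 1.84 Å (bond order 0.50).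

On the mean the four forming and breaking bonds have come 27% of their way at the saddle point; the 74 steps of its class computed alike show a median of 26%, eight of ten between 22% and 32%: this step lies inside that span.

Cut in two at their median reaction energy, -41.7 kcal/mol, these steps part so: the more downhill half has its saddle points at a median of 24%, the other half at 28%: in this class the bonds have come less far at the saddle points of the more downhill steps; this step is of the less downhill half.

Over 116 classes computed alike the classes' saddle points lie at a median of 27% in the most downhill third of the classes, by their median reaction energies (-107.7 kcal/mol to -31.9 kcal/mol), of 40% in the middle third and of 51% in the third at the uphill end (-6.0 kcal/mol to +37.8 kcal/mol); this step's class, at -41.7 kcal/mol, stands in the first third; for related steps textbooks know this direction, the more downhill the earlier the saddle point, as the Hammond postulate.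

Within 6 points of the median of this step's class: there lie eight of ten or more of its steps, and so much a next step of the class has to allow for; less far the more downhill that next step is. A basis as small as def2-SVP describes oxidised sulfur poorly. This step's reaction energy is better taken from ωB97M-V/def2-TZVP, which on the same geometries gives -46.7 kcal/mol. At ωB97M-V/def2-TZVP the median reaction energy for this step's class would be about -52 kcal/mol in place of -41.7 kcal/mol.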